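In `O=[c:2]1[o:9][n:8][c:7](-[c:5]2ccc(-c3ccc(Br)cc3)nc2)[o:3]1>>O=[C:2]=[O:9].Brc1ccc(-c2cc[c:5]([N:8]=[C:7]=[O:3])cn2)cc1`, the five-membered ring of the reactant carries a pyridine ring on C7, joined through the pyridine carbon C5. The step drawn here, read from left to right, is a loss of carbon dioxide from a dioxazolone to an isocyanate (the Lossen type).

The five-membered ring runs from C2 through O9, N8, C7 and O3 and back to C2. C2 is a carbonyl carbon: besides its exocyclic oxygen, it bears the two ring oxygens O3 and O9. O9 is bonded to N8, and N8 is joined to C7 by a double bond as drawn. N8 carries no substituent outside the ring, whereas C7 bears O3 and the pyridine carbon C5. On the pyridine ring, one ring carbon separates C5 from the pyridine nitrogen. The carbon para to C5 stands next to that nitrogen and carries a phenyl ring, which has a bromine para to the link between the two rings. No atom carries a formal charge in the reactant or in either product.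

Three bonds break: C5-C7, N8-O9 and C2-O3. One bond forms, C5-N8, so the pyridine carbon moves from C7 to N8. C7-O3 rises to a double bond, and O9-C2 rises to a double bond. The five-membered ring is gone from the products. Carbon dioxide consists of C2, O9 and the exocyclic oxygen. In the isocyanate, N8 bears C5 and keeps its double bond to C7, and O3 is now a terminal oxygen on C7. No bond of the pyridine ring or of the bromophenyl group stands among those that change.

Geometries from B3LYP-D3(BJ)/def2-SVP; on them electronic energies in the gas phase, barriers from the reactant at its lowest located minimum. -4.7 kcal/mol: by so much this step's barrier moves from M06-2X/def2-TZVP, 49.7 kcal/mol, to ωB97M-V/def2-TZVP, 45.0 kcal/mol. The 132 steps of its class computed alike show -4.2 kcal/mol in the median for that change, eight of ten between -4.8 kcal/mol and -3.6 kcal/mol: this step lies inside that span. The barrier at M06-2X/def2-TZVP with the class's median added came within 0.6 kcal/mol of the barrier at ωB97M-V/def2-TZVP in eight of ten or more of these steps: allow for as much on a next step of the class. This step's own sum, 45.5 kcal/mol, misses its barrier at ωB97M-V/def2-TZVP by 0.5 kcal/mol: within the allowance.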